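Student: Which bonds have to be made and broken in `CC(=O)[C:8]#[N+:2][S-:5].C1CC[C:9](=[O:1])C1>>CC(=O)[C:8]1=[N:2][S:5][O:1][C:9]12CCCC2`?

Tutor: C8-C9 and S5-O1 are the two bonds that form. As drawn, from left to right, this step is a 1,3-dipolar cycloaddition of a nitrile sulfide to a carbonyl group. This way round is one of two ways in which these two partners could add; calculation alone does not settle which way such partners take in an experiment. C8-N2 is a triple bond on the left of the arrow and a double bond on the right, and C9-O1 drops to a single bond. No bond breaks outright. The first molecule has an acetyl group on C8, then N2 with a formal positive charge, then S5 at the end of the chain with a formal negative charge. The product carries neither charge. The second molecule is cyclopentanone, with C9 as its carbonyl carbon and O1 as its oxygen; two methylene carbons of the carbocycle flank C9. In the product, S5 has N2 and O1 as its neighbours, and a five-membered ring runs through C8, N2, S5, O1 and C9. C9 stands in both rings of the product. As its zero a barrier has the separated molecules; the level is B3LYP-D3(BJ)/def2-SVP throughout, and the kind of energy is electronic; a solvent model enters by single points alone, on the geometries optimised in the gas phase. This step has a barrier of 16.8 kcal/mol in the gas phase and one of 18.7 kcal/mol in a conductor-like polarizable continuum model of toluene: a change of +1.9 kcal/mol. In the class as counted, 52 steps, this change of medium moves the barrier by +1.9 kcal/mol in the median; +1.2 kcal/mol to +2.7 kcal/mol covers eight of ten steps; this step is not one of the counted; it lies within that span; most steps that come with a remark of their own, like the one given above, were kept out of such counts. Should a further step of the class come up, the class's rule gives that step's barrier in the conductor-like model of toluene as the one in the gas phase plus 1.9 kcal/mol, in most cases within 0.8 kcal/mol, the farthest that the span runs from its median; the margin speaks of the shift alone and leaves open whether the continuum model is right. Put to this step, the rule gives 16.8 kcal/mol plus 1.9 kcal/mol, or 18.7 kcal/mol: to the tenth the barrier computed in the conductor-like model of toluene; without the 1.9 kcal/mol of the rule the gap is 1.9 kcal/mol.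

How often such an estimate holds was counted on some computed cases of the class; for further cases it may hold less often.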